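In `[CH2:9]=[NH+:6][CH2-:4]` the nitrogen N6 carries one hydrogen and a formal positive charge, with a double bond to the methylene carbon C9 and a single bond to C4, a methylene carbon bearing a formal negative charge. In `CN(C)[CH:8]=[CH2:5]` a dimethylamino group and one hydrogen sit on C8, and the double bond links C8 to the methylene end C5. The step as drawn is `[CH2:9]=[NH+:6][CH2-:4].CN(C)[CH:8]=[CH2:5]>>CN(C)[C@H:8]1[CH2:4][NH:6][CH2:9][CH2:5]1`. As drawn, from left to right, this step is a 1,3-dipolar cycloaddition of an azomethine ylide to an alkene. Two bonds form, C9-C5 and C4-C8. C9-N6 drops to a single bond, and C5-C8 drops to a single bond. At the saddle point the reacting atoms form a ring of five atoms, and the arrangement is exo. The product holds a new saturated five-membered ring of N6, C4, C8, C5 and C9; it carries no formal charges, and C8 is now a stereocentre. Both barriers start from the separated molecules; B3LYP-D3(BJ)/def2-SVP, gas phase, is the level of geometries, harmonic frequencies and energies alike; in this class two molecules meet at the saddle point. The energy that vibrations keep at absolute zero, the zero-point energy, differs between starting point and saddle point: that difference is added to the electronic barrier. With zero-point energy the barrier of this step reads 5.4 kcal/mol, in electronic energy 3.6 kcal/mol: they differ by the correction, +1.8 kcal/mol. 170 steps counted for the class: a median correction of +1.5 kcal/mol, four in five between +1.1 kcal/mol and +1.9 kcal/mol; this step's correction lies inside that range. Add 1.5 kcal/mol to a further step's electronic barrier to estimate its barrier with zero-point energy; of the class's counted steps at least four in five lay within the margin, 0.4 kcal/mol. Here: 5.1 kcal/mol by the sum, 5.4 kcal/mol by the calculation: 0.3 kcal/mol apart, inside the margin.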